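In `C[C:2]1=[C:9](F)[C@H:3]2CC[C@@H:7]1[C:6]2=[O:8]>>C[C:2]1=[CH:7]CC[CH:3]=[C:9]1F.[C-:6]#[O+:8]`, the reacting atoms sit in a bridged bicycle. C6 is a ketone carbon, double-bonded to O8 and joined to C3 and C7, so it forms a one-atom bridge between these two ring-junction carbons. C3 and C7 each carry one hydrogen and are also linked by two methylene groups. The third link between them runs through C9 and C2, which share a carbon-carbon double bond. C9, next to C3, bears the fluorine; C2, next to C7, bears the methyl group. The product side shows a six-membered ring with two carbon-carbon double bonds, and carbon monoxide as a separate molecule. Reading the two sides against each other, C3-C6 and C7-C6 break. C3-C9 rises to a double bond, C2-C7 rises to a double bond, C6-O8 rises to a triple bond, and C9-C2 drops to a single bond.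

The step drawn here, read from left to right, is a cheletropic loss of carbon monoxide from a cyclic ketone to a diene.

How high is the saddle point between the two ends of this step? Does one number describe it, or does the number depend on the kind of energy and on the point where the count starts? The word barrier needs a convention: unless something else is named, an energy here is an electronic energy at ωB97M-V/def2-TZVP on geometries from B3LYP-D3(BJ)/def2-SVP in the gas phase, and a barrier is counted from the reactant at its lowest located minimum. The step then faces a barrier of 37.2 kcal/mol in electronic energy above the reactant at its lowest located minimum at ωB97M-V/def2-TZVP//B3LYP-D3(BJ)/def2-SVP in the gas phase. Zero-point energy is the next term, and with it the step has a barrier of 34.6 kcal/mol in electronic energy with zero-point energy above the reactant at its lowest located minimum at ωB97M-V/def2-TZVP//B3LYP-D3(BJ)/def2-SVP in the gas phase. Passing on to enthalpy, the step has a barrier of 35.1 kcal/mol in enthalpy above the reactant at its lowest located minimum at ωB97M-V/def2-TZVP//B3LYP-D3(BJ)/def2-SVP in the gas phase.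

The quantity that enters the rate constant at a given temperature and standard state is the difference between the transition state and the reactant, thermal motion included. The harmonic treatment leads to a barrier of 33.5 kcal/mol in free energy (harmonic, 1 atm) above the reactant at its lowest located minimum at ωB97M-V/def2-TZVP//B3LYP-D3(BJ)/def2-SVP in the gas phase. The low modes can be handled another way, which leads to a barrier of 34.0 kcal/mol in free energy (low modes after Grimme, 1 atm) above the reactant at its lowest located minimum at ωB97M-V/def2-TZVP//B3LYP-D3(BJ)/def2-SVP in the gas phase. The standard state is the last term on the way. For the harmonic treatment it brings a barrier of 33.5 kcal/mol in free energy (harmonic, 1 M) above the reactant at its lowest located minimum at ωB97M-V/def2-TZVP//B3LYP-D3(BJ)/def2-SVP in the gas phase. For the other treatment of the low modes it brings a barrier of 34.0 kcal/mol in free energy (low modes after Grimme, 1 M) above the reactant at its lowest located minimum at ωB97M-V/def2-TZVP//B3LYP-D3(BJ)/def2-SVP in the gas phase.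

All of these barriers start from the reactant at its lowest located minimum. This step has one reactant molecule, so no complex of two partners enters the count. The minimum at the reactant end of the path is a starting point of its own, and there the step has a barrier of 37.2 kcal/mol in electronic energy above the minimum at the reactant end of the path at ωB97M-V/def2-TZVP//B3LYP-D3(BJ)/def2-SVP in the gas phase.

Where does the step lead? The path has a 5.5 kcal/mol reaction energy in electronic energy between the minima at the two ends of the path at B3LYP-D3(BJ)/def2-SVP in the gas phase. It also has a 3.4 kcal/mol reaction energy in electronic energy between the minima at the two ends of the path at ωB97M-V/def2-TZVP//B3LYP-D3(BJ)/def2-SVP in the gas phase.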